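`c1coc([C:3]2([N+:1](=[O:6])[O-:9])CCC[CH2:8]2)c1`

Start with what the drawing itself allows. C3 is a carbon of a saturated five-membered ring, and besides its two ring bonds it carries two groups: the nitro group through N1, and a furan ring through one of that ring's carbons. The nitro group holds O6 and O9 on N1, with a formal positive charge on N1 and a formal negative charge on O9. Next to C3 in the carbocycle stands C8, a methylene carbon, and H8 is one of its two hydrogens. The step is drawn as `c1coc([C:3]2([N+:1](=[O:6])[O-:9])CCC[CH2:8]2)c1>>[O:6]=[N:1][OH:9].c1coc([C:3]2=[CH:8]CCC2)c1`. As drawn, from left to right, this step is a five-centre loss of nitrous acid from a nitroalkane. Comparing the two sides, H8-O9 forms, H8-C8 breaks and C3-N1 breaks, while C8-C3 rises to a double bond.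

What has to be known before anyone trusts a number for this? How high does the saddle point lie, and at which level was that height taken? What does another level make of the very same structures? To begin, the level is B3LYP-D3(BJ)/def2-SVP in the gas phase, the energies are given in electronic energy and a barrier is counted from the reactant at its lowest located minimum, unless something else is named. The saddle point and the minima on both sides were optimised there, and every other level below is a single point on those geometries.

How high, then, is the barrier where the structures were found? The calculation gives a barrier of 33.4 kcal/mol at B3LYP-D3(BJ)/def2-SVP in the gas phase, in electronic energy, above the reactant at its lowest located minimum. One level is a single witness. The same structures, taken to the next level, yield a barrier of 33.2 kcal/mol at B3LYP/6-31G(d)//B3LYP-D3(BJ)/def2-SVP in the gas phase, in electronic energy, above the reactant at its lowest located minimum. The one after it brings a barrier of 33.9 kcal/mol at B3LYP-D3(BJ)/6-31G(d)//B3LYP-D3(BJ)/def2-SVP in the gas phase, in electronic energy, above the reactant at its lowest located minimum. A different functional on that basis set brings a barrier of 43.3 kcal/mol at M06-2X/6-31G(d)//B3LYP-D3(BJ)/def2-SVP in the gas phase, in electronic energy, above the reactant at its lowest located minimum. Two levels remain, and each needs its own entry. One has a barrier of 37.3 kcal/mol at ωB97X-D/def2-TZVP//B3LYP-D3(BJ)/def2-SVP in the gas phase, in electronic energy, above the reactant at its lowest located minimum. The other has a barrier of 38.6 kcal/mol at ωB97M-V/def2-TZVP//B3LYP-D3(BJ)/def2-SVP in the gas phase, in electronic energy, above the reactant at its lowest located minimum.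

Now the two sides of the equation. What lies between the reactant and the two products once they stand apart? The starting figure is an 18.5 kcal/mol reaction energy at B3LYP-D3(BJ)/def2-SVP in the gas phase, in electronic energy, between the separate, relaxed molecules of the two sides. Next stand a 12.0 kcal/mol reaction energy at B3LYP/6-31G(d)//B3LYP-D3(BJ)/def2-SVP in the gas phase, in electronic energy, between the separate, relaxed molecules of the two sides and an 18.2 kcal/mol reaction energy at B3LYP-D3(BJ)/6-31G(d)//B3LYP-D3(BJ)/def2-SVP in the gas phase, in electronic energy, between the separate, relaxed molecules of the two sides. Then comes a 19.9 kcal/mol reaction energy at M06-2X/6-31G(d)//B3LYP-D3(BJ)/def2-SVP in the gas phase, in electronic energy, between the separate, relaxed molecules of the two sides. The remaining two are a 15.4 kcal/mol reaction energy at ωB97X-D/def2-TZVP//B3LYP-D3(BJ)/def2-SVP in the gas phase, in electronic energy, between the separate, relaxed molecules of the two sides and a 14.8 kcal/mol reaction energy at ωB97M-V/def2-TZVP//B3LYP-D3(BJ)/def2-SVP in the gas phase, in electronic energy, between the separate, relaxed molecules of the two sides.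

Only now can the sceptic ask how far each barrier lies from the one at the level of the optimisation. The levels come in the same order. For the first of them, going from B3LYP-D3(BJ)/def2-SVP to B3LYP/6-31G(d)//B3LYP-D3(BJ)/def2-SVP, in electronic energy in the gas phase, moves the barrier, counted from the reactant at its lowest located minimum, by 0.2 kcal/mol: the two values count as about the same. For the second, going from B3LYP-D3(BJ)/def2-SVP to B3LYP-D3(BJ)/6-31G(d)//B3LYP-D3(BJ)/def2-SVP, in electronic energy in the gas phase, moves the barrier, counted from the reactant at its lowest located minimum, by 0.5 kcal/mol: the two values count as about the same. What of the third? Here, going from B3LYP-D3(BJ)/def2-SVP to M06-2X/6-31G(d)//B3LYP-D3(BJ)/def2-SVP, in electronic energy in the gas phase, raises the barrier, counted from the reactant at its lowest located minimum, by 9.9 kcal/mol. And the fourth? Here, going from B3LYP-D3(BJ)/def2-SVP to ωB97X-D/def2-TZVP//B3LYP-D3(BJ)/def2-SVP, in electronic energy in the gas phase, raises the barrier, counted from the reactant at its lowest located minimum, by 3.9 kcal/mol. That leaves one level to check: going from B3LYP-D3(BJ)/def2-SVP to ωB97M-V/def2-TZVP//B3LYP-D3(BJ)/def2-SVP, in electronic energy in the gas phase, raises the barrier, counted from the reactant at its lowest located minimum, by 5.2 kcal/mol.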